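The question is what happens in `c1ccc([N+:8](=[CH2:2])[O-:4])cc1.Br[C:5]#[CH:1]>>Br[C:5]1=[CH:1][O:4][N:8](c2ccccc2)[CH2:2]1`: which bonds change, how high the barrier stands and what the transition state looks like.

The forecaster thought of the oxygen O4 as the more nucleophilic end of the dipole. As drawn, from left to right, this step is a 1,3-dipolar cycloaddition of a nitrone to an alkyne. Partner A is `[CH2:2]=[N+:8]([O-:4])c1ccccc1`, which bears C2, O4 and N8, and partner B is `[CH:1]#[C:5]Br`, which bears C1 and C5. C2 carries two hydrogens and N8 carries the phenyl ring. C5 carries the bromine and C1 carries a hydrogen. Two bonds form, C2-C5 and O4-C1, and a ring of five atoms closes from C2, C5, C1, O4 and N8. C2-N8 drops to a single bond, and the product ring holds a double bond between C5 and C1.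

The forecaster expected the terminal carbon C1 to be the more electrophilic end of the alkyne. It reasoned that O4-C1 should be the more advanced of the two new bonds at the transition state. The forecaster reasoned that the bromine would donate a little into C5, and that C2-C5 should lag there. It expected a shorter distance for O4-C1 than for C2-C5 at the transition state.

The forecaster reasoned that bending the linear triple bond would cost energy. It reasoned that the phenyl group on nitrogen would stabilise the nitrone and raise the intrinsic barrier a little. The forecaster expected the bromine to help slightly. Counting from a weakly bound complex should add a small amount as well. The forecaster judged that the transition state would be central.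

Now the calculation. What follows is electronic energy with zero-point energy at ωB97M-V/def2-TZVP on geometries from B3LYP-D3(BJ)/def2-SVP in the gas phase, with each barrier counted from the complex of the two partners, wherever nothing else is named. The calculation gives a barrier that comes to 15.6 kcal/mol above the complex of the two partners, in electronic energy with zero-point energy at ωB97M-V/def2-TZVP//B3LYP-D3(BJ)/def2-SVP in the gas phase. The blind forecast of 18.0 kcal/mol for the barrier in electronic energy with zero-point energy above the complex of the two partners at ωB97M-V/def2-TZVP//B3LYP-D3(BJ)/def2-SVP in the gas phase lies 2.4 kcal/mol over the calculated value. The step as a whole comes with a -48.5 kcal/mol reaction energy between the minima at the two ends of the path, in electronic energy with zero-point energy at ωB97M-V/def2-TZVP//B3LYP-D3(BJ)/def2-SVP in the gas phase. Comparing the frontier orbitals of the two molecules, the gap from the HOMO of partner B to the LUMO of partner A at B3LYP-D3(BJ)/def2-SVP, 5.9 eV, is smaller than the gap from the HOMO of partner A to the LUMO of partner B at B3LYP-D3(BJ)/def2-SVP, 6.2 eV. The path has a single stage.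

Next, the geometry of the saddle point, whose reacting atoms form a ring of five. The optimised structure has C2-C5 at 2.23 Å at the transition state. The forecast of 2.30 Å for C2-C5 is 0.07 Å longer than the calculated value and counts as a hit. The carbon-oxygen contact stands at O4-C1 at 2.22 Å. The forecast of 2.05 Å for O4-C1 is 0.17 Å shorter than the calculated value. The finished ring has C2-C5 at 1.50 Å at the product end of the path and O4-C1 at 1.35 Å.

The remaining matter is the electronic progress of these bonds. Bond orders are Wiberg bond orders in the IAO basis and charges are IAO charges, at B3LYP-D3(BJ)/def2-SVP. The bond order of C2-C5 at the transition state, 0.30, and that of O4-C1, 0.26, are about the same. The bonds already present in the partners stand at a C2-N8 bond order of 1.40 at the transition state, an N8-O4 bond order of 1.24 and a C5-C1 bond order of 2.53. C2-C5 has covered 30% of the way to its product bond order, and O4-C1 has covered 22% of the way to its product bond order. By this measure, the forecast that O4-C1 would be the more advanced bond does not hold. On average the two forming bonds stand at 26% of their change in bond order. The blind forecast that the transition state would be central does not hold: this is an early transition state.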